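Which bonds have to be made and broken in this step, `C[C:6](C)=[N+:8](C1CC1)[B-:5](F)(F)[CH2:3][CH:7]=[CH2:9]>>C[C:6](C)([CH2:9][CH:7]=[CH2:3])[N:8](C1CC1)[B:5](F)F`, and what stands on each side of it?

C9-C6 has to be made, and C3-B5 has to be broken. The step drawn here, read from left to right, is a transfer of the allyl group from boron to the imine carbon within the adduct of an allylborane with an imine, over a ring of six, giving an aminoborane.

Let us take the left side. It holds a single molecule, and that molecule carries two formal charges: negative on the boron atom B5, positive on the nitrogen atom N8. The imine part has its double bond between N8 and C6. Two methyl groups stand on C6, a cyclopropyl group stands on N8, and two fluorine atoms stand on B5. The allyl group is a chain of three carbons, C3, C7 and C9. It is attached through C3, and its double bond lies between C7 and C9, with C9 as the methylene end.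

The right side also holds a single molecule, the aminoborane, and it is neutral as drawn: the formal charges on B5 and N8 are gone. N8-C6 drops to a single bond, and C6 is a saturated carbon. In the allyl chain, C9-C7 drops to a single bond and C7-C3 rises to a double bond. The chain is attached through C9, and C3 is the methylene end of its alkene.

Energies, geometries and harmonic frequencies alike come from B3LYP-D3(BJ)/def2-SVP, gas phase; the two reaction energies told here are taken between the reactant and the product, each at its lowest located minimum, as the product side's energy less the reactant side's; in this class one molecule becomes another. A correction of +2.2 kcal/mol leads from this step's reaction energy of -15.4 kcal/mol in electronic energy to -13.2 kcal/mol with zero-point energy. Zero-point energy is what vibrations hold even at absolute zero; no molecule is gained or lost here, so the correction reflects stiffer or softer vibrations, not more or fewer of them. Leaving the class aside and counting all 14,077 computed steps in which one molecule becomes another, none larger than 26 non-hydrogen atoms, the median of the corrections is 0.0 kcal/mol and four in five fall between -0.9 kcal/mol and +1.8 kcal/mol; for any such step of a class not counted here the electronic reaction energy stands as the estimate; margin 1.8 kcal/mol. +1.8 kcal/mol is the median correction of 42 counted steps of this one class; four in five of them lie from +1.4 kcal/mol to +2.2 kcal/mol; the step told here stands at the upper end of that range. The reaction energy with zero-point energy of a further step of this class is estimated by its electronic reaction energy plus 1.8 kcal/mol, the margin being 0.4 kcal/mol, as far as that range reaches from the median; what the margin covers is the correction's spread, not the error of a reaction energy. On this step the coarser rule adds nothing: -15.4 kcal/mol against -13.2 kcal/mol computed, 2.2 kcal/mol apart, outside the coarser rule's margin of 1.8 kcal/mol. Worked with the class's median, -15.4 kcal/mol plus 1.8 kcal/mol comes to -13.6 kcal/mol, 0.4 kcal/mol from the computed -13.2 kcal/mol, inside the class's margin of 0.4 kcal/mol; of the two the class's rule lands nearer.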